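`Clc1cccc(/[CH:6]=[CH:4]\[CH2:8][O:1][CH:5]=[CH2:3])c1`

Six atoms make up the ring in which the bonds change. Going around it, they run C3, C5, O1, C8, C4, C6, and the gap between C6 and C3 is what closes the circle. At the transition state this ring has a boat shape.

The reactant, `Clc1cccc(/[CH:6]=[CH:4]\[CH2:8][O:1][CH:5]=[CH2:3])c1`, is an open-chain ether. On one side of O1 sits a vinyl group: C5 carries one hydrogen and is joined to O1, and C3 is its methylene end. On the other side of O1 sits the methylene carbon C8, which is joined to C4. C4 and C6 share a Z double bond, each with one hydrogen. C6 also carries the aryl ring, which has a chlorine meta to the point of attachment. So the aryl group sits directly on a reacting atom, and the chlorine stands outside the six-atom ring.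

In a single step, the new bond C3-C6 forms, joining the methylene end of the vinyl group to the carbon that bears the aryl ring, and O1-C8 breaks, which ends the ether linkage. On the oxygen side, C5-O1 rises to a double bond and C3-C5 drops to a single bond. On the other side, C8-C4 rises to a double bond and C4-C6 drops to a single bond. No hydrogen moves.

The product is `Clc1cccc([C@H:6]([CH2:3][CH:5]=[O:1])[CH:4]=[CH2:8])c1`, an open-chain aldehyde. O1 and C5 now form the aldehyde group, which is tied through the methylene C3 to C6. C4 and C8 form a terminal vinyl group on C6. The aryl ring stays on C6, with its chlorine in the same place. C6 now holds four different groups, so it is a stereocentre, drawn here as one configuration.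

A card of this reaction's class is counted over 49 reactions that we have computed ourselves, each with a path that joins its two ends; each is, as drawn, a Claisen-type [3,3]-sigmatropic rearrangement of an allyl vinyl or allyl aryl ether, sulfide or amine; all of them are computed here along the path that passes through a boat-shaped saddle point, start from a 6-substituted allyl vinyl ether, and vary in the (Z) group on the end carbon of the allyl part. At ωB97M-V/def2-TZVP//B3LYP-D3(BJ)/def2-SVP in the gas phase, all energies are electronic; a barrier counts from the minimum at the reactant end of the path. On the card the middle eight tenths of the barriers run from 37.4 kcal/mol to 41.1 kcal/mol, around a median of 39.8 kcal/mol. As an estimate for a member left out, the median of the others has a mean absolute error of 1.4 kcal/mol; for 82% of the members it lies within two kcal/mol. This reaction's own estimate, made without it, is 39.6 kcal/mol. Calculated, the barrier is 40.5 kcal/mol. This barrier lies inside the span in which eight of ten of the card's barriers lie. The estimate missed by 0.9 kcal/mol, too low; that is about as large as the card's mean error of 1.4 kcal/mol. At the saddle point, C3-C6: between 2.44 Å and 2.52 Å in eight of ten of the card's reactions, 2.49 Å by the card's estimate, 2.49 Å in the calculation; O1-C8: between 1.97 Å and 2.10 Å in eight of ten of the card's reactions, 2.03 Å by the card's estimate, 2.03 Å in the calculation. Judged by how far the bond changes have come, the transition state is central.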